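In `C/[N:5]=[CH:1]/[CH:8]=[CH:3]\[O:6][Si:4](C)(C)c1ccoc1>>C[N:5](/[CH:1]=[CH:8]\[CH:3]=[O:6])[Si:4](C)(C)c1ccoc1`, Si4 on the left bears two methyl groups and a furan ring and is bonded to O6, and N5 bears a methyl group and is doubly bonded to C1. The step drawn here, read from left to right, is a 1,5-shift of a silyl group from oxygen to nitrogen. The reactant `C/[N:5]=[CH:1]/[CH:8]=[CH:3]\[O:6][Si:4](C)(C)c1ccoc1` is an open-chain imine whose chain of five atoms runs O6, C3, C8, C1, N5: C1 carries the imine nitrogen, C8 and C3 are joined by a carbon-carbon double bond, and C3 carries O6. Each of C1, C8 and C3 bears one hydrogen. The furan ring is joined to Si4 through a ring carbon that has no bond to the ring oxygen. The product `C[N:5](/[CH:1]=[CH:8]\[CH:3]=[O:6])[Si:4](C)(C)c1ccoc1` is an aldehyde with C3 as its carbonyl carbon and O6 as its carbonyl oxygen, and N5 in this molecule bears three groups: the methyl group, the silyl group and C1. On the product side N5-Si4 is the new bond, and O6-Si4 is lost as Si4 passes from O6 to N5. Along the chain, C1-C8 rises to a double bond and C3-O6 rises to a double bond, while N5-C1 drops to a single bond and C8-C3 drops to a single bond. All energies are electronic energies in the gas phase; the two levels differ in how the energy is computed, not in the structures: the geometries are those of B3LYP-D3(BJ)/def2-SVP; by reaction energy is meant the difference between the reactant and the product, each at its lowest located minimum. This step's reaction energy reads -0.2 kcal/mol at B3LYP-D3(BJ)/def2-SVP and 0.9 kcal/mol at B3LYP-D3(BJ)/def2-TZVP, a shift of +1.1 kcal/mol; the two levels give the reaction energy opposite signs. Over 38 counted steps of this class, the median shift is +1.5 kcal/mol and eight of ten fall between +1.1 kcal/mol and +2.2 kcal/mol; this step is among those counted and lies at the lower end of that span. Given a further step of the class, the class's rule gives that step's reaction energy at B3LYP-D3(BJ)/def2-TZVP as the one at B3LYP-D3(BJ)/def2-SVP plus 1.5 kcal/mol, give or take 0.7 kcal/mol, that span's farthest reach from its median; it is the shift's spread that the margin measures: how near either level comes to the true value is another matter. On this step: -0.2 kcal/mol plus 1.5 kcal/mol gives 1.3 kcal/mol, against 0.9 kcal/mol at B3LYP-D3(BJ)/def2-TZVP, a gap of 0.4 kcal/mol, inside the margin; without the median shift the two values lie 1.1 kcal/mol apart.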